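Start with the bonds that have to be made and broken, labelled here on the reaction as drawn: `C/[N+:8]([CH2-:5])=[CH:4]/[C:6](C)=O.CO[CH:2]=[CH2:3]>>CO[C@@H:2]1[CH2:5][N:8](C)[C@H:4]([C:6](C)=O)[CH2:3]1`. The step drawn here, read from left to right, is a 1,3-dipolar cycloaddition of an azomethine ylide to an alkene. Which molecule is which? The ylide `[CH2-:5]/[N+:8](C)=[CH:4]\[C:6](C)=O` has N8 at its centre, with a formal positive charge and a methyl group. On one side N8 is double-bonded to C4, a carbon with one hydrogen and the acetyl group, whose carbonyl carbon is C6. On the other side it is singly bonded to C5, a methylene end with a formal negative charge. The alkene `[CH2:3]=[CH:2]OC` has C2, bearing the methoxy group and one hydrogen, double-bonded to C3, a methylene end. What has to be made? Two bonds form: C4-C3 joins the acetyl-bearing carbon to the alkene's methylene end, and C5-C2 joins the ylide's methylene end to the methoxy-bearing carbon. And what has to be broken? You will find no bond that breaks outright; C3-C2 and C4-N8 each drop to a single bond. The product `CO[C@H:2]1[CH2:3][C@@H:4]([C:6](C)=O)[N:8](C)[CH2:5]1` is a five-membered ring containing N8, now neutral and bearing its methyl group, with the acetyl group on C4 and the methoxy group on C2.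

In this class two molecules meet at the saddle point; its barriers here are measured from the separated molecules, at B3LYP-D3(BJ)/def2-SVP, gas phase, on that level's own geometries and harmonic frequencies. The energy that vibrations keep at absolute zero, the zero-point energy, differs between starting point and saddle point: that difference is added to the electronic barrier. With zero-point energy the barrier of this step reads 6.6 kcal/mol, in electronic energy 5.2 kcal/mol: they differ by the correction, +1.4 kcal/mol. 170 steps of the class are counted: their median correction is +1.5 kcal/mol, and four of five run from +1.1 kcal/mol to +1.9 kcal/mol; this step's correction lies inside that range. The class's lesson for a further step: electronic barrier plus 1.5 kcal/mol for the barrier with zero-point energy; a margin of 0.4 kcal/mol covered at least four in five counted steps. On this step the rule predicts 6.7 kcal/mol, the calculation finds 6.6 kcal/mol, 0.1 kcal/mol away, inside the margin.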